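`CC(C)(C)[C:4]#[N+:3][CH-:5]/[CH:6]=[CH:2]/C`

Let us take one position, the group on C4, and try six groups there: tert-butyl, 4-methylphenyl, 4-nitrophenyl, 4-fluorophenyl, phenyl and trifluoromethyl. Everything else stays the same in all six. C2 carries a methyl group and is double-bonded to C6, C6 is joined to C5, C5 sits on N3, and N3 is triply bonded to C4. We draw the tert-butyl case on the board: `CC(C)(C)[C:4]#[N+:3][CH-:5]/[CH:6]=[CH:2]/C>>CC(C)(C)[C:4]1=[N:3][CH:5]=[CH:6][C@@H:2]1C`.

What do all six share? C4-C2 forms in every member. C5-C6 rises to a double bond, C6-C2 drops to a single bond, and N3-C4 drops from a triple to a double bond. The reactant is drawn with a positive nitrogen and a negative carbon, and the product carries no formal charges. The product as drawn holds a five-membered ring with one nitrogen in it.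

Now, what differs? The varied group stands directly on C4, one of the two carbons of the new bond. Four members put a benzene ring there: phenyl itself, `C/C=C/[CH-][N+]#Cc1ccccc1`, and then 4-methylphenyl, 4-fluorophenyl and 4-nitrophenyl, which carry a further group on the ring carbon opposite the attachment, as in `C/C=C/[CH-][N+]#Cc1ccc([N+](=O)[O-])cc1`. The other two put a saturated carbon there: tert-butyl, with three methyl groups on that carbon, and trifluoromethyl, with three fluorines, `C/C=C/[CH-][N+]#CC(F)(F)F`.

So we have two questions for the board. How high is the barrier to closing this ring in each member? And what else changes from member to member alongside it?

A word on our energies first: unless something else is named, an energy here is an electronic energy at ωB97M-V/def2-TZVP on geometries from B3LYP-D3(BJ)/def2-SVP in the gas phase and a barrier is counted from the reactant at its lowest located minimum. For this ring closure, in rising order of the barrier in electronic energy above the reactant at its lowest located minimum at ωB97M-V/def2-TZVP//B3LYP-D3(BJ)/def2-SVP in the gas phase: the 4-nitrophenyl member, 8.5 kcal/mol, and the 4-fluorophenyl member, 9.1 kcal/mol, and the 4-methylphenyl member, 9.1 kcal/mol, and the phenyl member, 9.2 kcal/mol, and the tert-butyl member, 9.5 kcal/mol, about the same; the trifluoromethyl member, 11.8 kcal/mol. Across the series the calculation has a range of 3.3 kcal/mol between the lowest and the highest value of the barrier in electronic energy above the reactant at its lowest located minimum at ωB97M-V/def2-TZVP//B3LYP-D3(BJ)/def2-SVP in the gas phase in the series. Beside it we write a range of 1.8 kcal/mol between the lowest and the highest value of the barrier in electronic energy above the reactant at its lowest located minimum at B3LYP-D3(BJ)/def2-SVP in the gas phase in the series.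

Next, how far has the ring closure come at the saddle point? Bond orders are Wiberg bond orders in the IAO basis, at B3LYP-D3(BJ)/def2-SVP. The transition state is early in all six members. Let us look at the forming bond itself. For the two saturated carbons we find C4-C2 at 2.44 Å at the transition state of the tert-butyl member and C4-C2 at 2.44 Å at the transition state of the trifluoromethyl member. With a benzene ring in place, the optimised structures have C4-C2 at 2.43 Å at the transition state of the phenyl member and C4-C2 at 2.43 Å at the transition state of the 4-methylphenyl member. The last pair is C4-C2 at 2.43 Å at the transition state of the 4-fluorophenyl member and C4-C2 at 2.44 Å at the transition state of the 4-nitrophenyl member.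

Now the reaction energies, one quantity at a time, and again we begin with the saturated carbons. We write down a reaction energy for the tert-butyl member of -46.6 kcal/mol in electronic energy between the reactant and the product, each at its lowest located minimum at ωB97M-V/def2-TZVP//B3LYP-D3(BJ)/def2-SVP in the gas phase. Next to it comes a reaction energy for the trifluoromethyl member of -47.2 kcal/mol in electronic energy between the reactant and the product, each at its lowest located minimum at ωB97M-V/def2-TZVP//B3LYP-D3(BJ)/def2-SVP in the gas phase. Turning to the benzene rings, the calculation arrives at a reaction energy for the phenyl member of -48.5 kcal/mol in electronic energy between the reactant and the product, each at its lowest located minimum at ωB97M-V/def2-TZVP//B3LYP-D3(BJ)/def2-SVP in the gas phase. The next line on the board is a reaction energy for the 4-methylphenyl member of -48.3 kcal/mol in electronic energy between the reactant and the product, each at its lowest located minimum at ωB97M-V/def2-TZVP//B3LYP-D3(BJ)/def2-SVP in the gas phase. Under it we put a reaction energy for the 4-fluorophenyl member of -48.2 kcal/mol in electronic energy between the reactant and the product, each at its lowest located minimum at ωB97M-V/def2-TZVP//B3LYP-D3(BJ)/def2-SVP in the gas phase. The sixth entry is a reaction energy for the 4-nitrophenyl member of -50.2 kcal/mol in electronic energy between the reactant and the product, each at its lowest located minimum at ωB97M-V/def2-TZVP//B3LYP-D3(BJ)/def2-SVP in the gas phase.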